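In `CCOC[CH2:5][C:6](=O)[CH:9]=[N+:7]=[N-:4]>>CCOC[CH2:5][CH:9]=[C:6]=O.[N:7]#[N:4]` one bond has to be made, C5-C9, and two have to be broken, C5-C6 and C9-N7. Those three changes already fix the connectivity of the product side. C5 is a methylene carbon of the chain, and in the reactant `CCOC[CH2:5][C:6](=O)[CH:9]=[N+:7]=[N-:4]` its neighbours are C6 and the methylene carbon that carries the ethoxy group. C6 is the carbonyl carbon, bonded to its oxygen, to C5 and to C9. C9 carries one hydrogen and stands between C6 and N7. N7 is the inner nitrogen of the diazo group, drawn with a formal positive charge, and N4 is the terminal nitrogen, drawn with a formal negative charge. Now each atom can be traced across the arrow. C5 keeps its two hydrogens and its link to the chain, and trades C6 for C9 as a neighbour. C9 keeps its hydrogen and trades N7 for C5. C6 and C9 stay bonded on both sides of the arrow. C6 keeps its oxygen and has two neighbours in the product `CCOC[CH2:5][CH:9]=[C:6]=O`, a ketene in which C6-C9 is drawn as a double bond. N7 and N4 leave as `[N:7]#[N:4]`, where N7-N4 is drawn as a triple bond and neither atom bears a formal charge. The chain attached through C5 has changed its carbon, from C6 to the neighbouring C9, and C9 has given up its nitrogen. The ethyl group, the ether oxygen and the methylene carbon next to that oxygen stay untouched, and all six carbons end up in one molecule. One molecule goes in and two come out.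

No structure was relaxed in a solvent: each number there rests on single points at the gas-phase geometries and is set against the gas phase; energies are electronic, at B3LYP-D3(BJ)/def2-SVP, the barrier counted from the minimum at the reactant end of the path; 0.5 kcal/mol or less counts as about the same. The calculation finds a barrier of 43.3 kcal/mol in the gas phase for this step. The conductor-like model lowers the barrier by 0.1 kcal/mol in acetonitrile and lowers it by 0.1 kcal/mol in toluene: both count as about the same as in the gas phase. SMD raises the barrier by 0.5 kcal/mol in acetonitrile and raises it by 0.9 kcal/mol in toluene: the first counts as about the same as in the gas phase. The two continuum models part most for toluene: SMD gives a barrier 1.0 kcal/mol higher than the conductor-like model. Charges are IAO charges. The labelled atoms are C5, the methylene carbon; C6, the carbonyl carbon; C9, the diazo carbon; and N7 and N4, the two nitrogens of the diazo group: at them C5-C9 forms, C5-C6 and C9-N7 break, C6-C9 rises to a double bond and N7-N4 rises to a triple bond. The labelled atoms bear 0.34 e less charge, whatever its sign, at the transition state than at the reactant end of the path. In every 100 steps computed alike whose labelled atoms bear over 0.10 e less charge, signs aside, at the transition state, acetonitrile in the conductor-like model lowers the barrier in 31, raises it in 33 and leaves it about the same in 36: this step belongs to the 36 with about the same barrier; in SMD acetonitrile leaves this step's barrier about the same. This step's gas-phase barrier is better taken from ωB97M-V/def2-TZVP, which on the same geometries gives 33.0 kcal/mol.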